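`COC[C@@H:7](C)[CH2:4][N+:3](C)(C)[O-:2]`

Four bonds change in this step: H7-O2 forms, H7-C7 breaks, C4-N3 breaks, and C7-C4 rises to a double bond. In the reactant `COC[C@@H:7](C)[CH2:4][N+:3](C)(C)[O-:2]`, O2 is bonded to N3 alone and carries the formal negative charge, while N3 carries the formal positive charge and two methyl groups. C4 joins N3 to C7, and C7 bears H7, a methyl group and a methoxymethyl group. So O2 has to take H7 from C7, the neighbour of the carbon that N3 leaves. Two neutral molecules result: `[CH2:4]=[C:7](C)COC`, with its double bond between C7 and C4, and `C[N:3](C)[OH:2]`, in which the former H7 is bonded to O2.

The saddle point and the minima on both sides were optimised at B3LYP-D3(BJ)/def2-SVP, and every other level in this discussion is a single point on those geometries. Two questions are open. How high is the barrier at the level of the geometries, and what is the reaction energy there? And what does each other level give for these two quantities, with what shift in the barrier?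

Barriers are counted from the reactant at its lowest located minimum; unless something else is named they are given in electronic energy, in the gas phase, at B3LYP-D3(BJ)/def2-SVP. The step has a barrier of 19.0 kcal/mol in electronic energy above the reactant at its lowest located minimum at B3LYP-D3(BJ)/def2-SVP in the gas phase. For the two sides the calculation gives a reaction energy of 6.1 kcal/mol in electronic energy between the separate, relaxed molecules of the two sides at B3LYP-D3(BJ)/def2-SVP in the gas phase.

The next level keeps the functional of the geometries and changes the basis set. On those geometries it yields a barrier of 23.0 kcal/mol in electronic energy above the reactant at its lowest located minimum at B3LYP-D3(BJ)/def2-TZVP//B3LYP-D3(BJ)/def2-SVP in the gas phase. The two sides come to a reaction energy of 3.1 kcal/mol in electronic energy between the separate, relaxed molecules of the two sides at B3LYP-D3(BJ)/def2-TZVP//B3LYP-D3(BJ)/def2-SVP in the gas phase. As for the shift, in electronic energy in the gas phase, the change from B3LYP-D3(BJ)/def2-SVP to B3LYP-D3(BJ)/def2-TZVP//B3LYP-D3(BJ)/def2-SVP raises the barrier, counted from the reactant at its lowest located minimum, by 4.0 kcal/mol.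

Another functional on the same basis set comes next. On the same geometries the step now has a barrier of 24.3 kcal/mol in electronic energy above the reactant at its lowest located minimum at PBE0-D3(BJ)/def2-TZVP//B3LYP-D3(BJ)/def2-SVP in the gas phase. Its two sides come to a reaction energy of 7.3 kcal/mol in electronic energy between the separate, relaxed molecules of the two sides at PBE0-D3(BJ)/def2-TZVP//B3LYP-D3(BJ)/def2-SVP in the gas phase. Turning to the shift, in electronic energy in the gas phase, the change from B3LYP-D3(BJ)/def2-SVP to PBE0-D3(BJ)/def2-TZVP//B3LYP-D3(BJ)/def2-SVP raises the barrier, counted from the reactant at its lowest located minimum, by 5.3 kcal/mol.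

A third functional on that basis set comes after it. On those geometries the step has a barrier of 28.8 kcal/mol in electronic energy above the reactant at its lowest located minimum at ωB97M-V/def2-TZVP//B3LYP-D3(BJ)/def2-SVP in the gas phase. The two sides stand at a reaction energy of 6.1 kcal/mol in electronic energy between the separate, relaxed molecules of the two sides at ωB97M-V/def2-TZVP//B3LYP-D3(BJ)/def2-SVP in the gas phase. Again the shift: in electronic energy in the gas phase, the change from B3LYP-D3(BJ)/def2-SVP to ωB97M-V/def2-TZVP//B3LYP-D3(BJ)/def2-SVP raises the barrier, counted from the reactant at its lowest located minimum, by 9.8 kcal/mol.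

Two levels remain, one functional on two basis sets. On those geometries the first of them yields a barrier of 23.0 kcal/mol in electronic energy above the reactant at its lowest located minimum at ωB97X-D/def2-SVP//B3LYP-D3(BJ)/def2-SVP in the gas phase. Its value for the two sides is a reaction energy of 7.8 kcal/mol in electronic energy between the separate, relaxed molecules of the two sides at ωB97X-D/def2-SVP//B3LYP-D3(BJ)/def2-SVP in the gas phase. For the shift, in electronic energy in the gas phase, the change from B3LYP-D3(BJ)/def2-SVP to ωB97X-D/def2-SVP//B3LYP-D3(BJ)/def2-SVP raises the barrier, counted from the reactant at its lowest located minimum, by 4.0 kcal/mol.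

On the same geometries the second of them yields a barrier of 27.7 kcal/mol in electronic energy above the reactant at its lowest located minimum at ωB97X-D/6-311+G(d,p)//B3LYP-D3(BJ)/def2-SVP in the gas phase. Its value for the two sides is a reaction energy of 7.1 kcal/mol in electronic energy between the separate, relaxed molecules of the two sides at ωB97X-D/6-311+G(d,p)//B3LYP-D3(BJ)/def2-SVP in the gas phase. Last comes the shift, where in electronic energy in the gas phase, the change from B3LYP-D3(BJ)/def2-SVP to ωB97X-D/6-311+G(d,p)//B3LYP-D3(BJ)/def2-SVP raises the barrier, counted from the reactant at its lowest located minimum, by 8.7 kcal/mol.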